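Notes to self on the acetyl shift in `C=C(/C=C\O)C(C)=O`. The forecaster could see the two drawn structures, the list of bonds that change, the level and the medium. It could see no geometry of the saddle point and no energy.

What the drawings say, with labels: `C=[C:6]([C:5](C)=O)/[CH:2]=[CH:8]\O>>C=[C:6]=[CH:2][CH:8](O)[C:5](C)=O`. In the reactant the acetyl carbon C5 is bonded to C6, and C6 carries a methylene group and the chain carbon C2. C2 is double-bonded to C8, which bears the hydroxyl group. In the product, `C=[C:6]=[CH:2][CH:8](O)[C:5](C)=O`, C5 is bonded to C8. So C5-C8 forms and C5-C6 breaks. C6-C2 rises to a double bond, and C8-C2 drops to a single bond. The four atoms C5, C6, C2 and C8 make up the ring of reacting atoms at the transition state.

Now the reasoning of the forecast. The forecaster reasoned that an acyl group shifting over a three-carbon frame is electronically disfavoured, so the barrier should lie high. It thought that the carbonyl group could soften this by letting C5 stay partly bonded to both C6 and C8. The forecaster argued that the hydroxyl group would help the new bond at C8. It also reasoned that the reactant would give up its conjugation for an allene, so the product should sit above the reactant. From all this the forecaster expected two long partial bonds, with the breaking one somewhat shorter than the forming one. It expected a transition state of central position.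

Geometry of the calculated saddle point comes next. The calculation gives lengths of 1.96 Å for C5-C8 and 1.94 Å for C5-C6 at the transition state. For what follows, bond orders are Wiberg bond orders in the IAO basis and charges are IAO charges, at B3LYP-D3(BJ)/def2-SVP on the data set's geometries. On the share of change in each bond: C5-C8 has made 50% of its change in bond order at the transition state, and C5-C6 has made 54% of its change in bond order. The calculation also gives C6-C2 with a bond order of 1.33 and C8-C2 with a bond order of 1.17. The whole set of changes has a synchronicity of 0.96 at the transition state.

Then the energies, and the convention has to be noted down: barriers are counted from the reactant as the data set optimised it on its own; unless something else is named they are given in electronic energy, in the gas phase, at B3LYP-D3/TZVP. The energies are the RGD1 data set's own, at B3LYP-D3/TZVP; the set assigned the saddle point to this reaction with a trained classifier and reports no path followed from it at a DFT level; bond orders and charges are ours, at B3LYP-D3(BJ)/def2-SVP on the data set's geometries. For the forward direction the calculation gives a barrier in electronic energy at B3LYP-D3/TZVP in the gas phase (above the reactant as the data set optimised it on its own) that comes to 78.1 kcal/mol. Between the two sides it gives a reaction energy in electronic energy at B3LYP-D3/TZVP in the gas phase (between the molecules of the two sides, each as the data set optimised it on its own) that comes to 15.1 kcal/mol. For the way back it gives a 63.0 kcal/mol reverse barrier in electronic energy at B3LYP-D3/TZVP in the gas phase (above the product as the data set optimised it on its own).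

Verdicts, item by item, for my own calibration. On the position of the transition state: the blind forecast that the transition state would be central holds: the transition state is central. On the forming bond: the blind forecast of 2.25 Å for C5-C8 at the transition state is 0.29 Å longer than the calculated value. On the breaking bond: the forecast of 2.10 Å for C5-C6 is 0.16 Å longer than the calculated value. On the barrier: the blind forecast of 40.0 kcal/mol for the barrier in electronic energy at B3LYP-D3/TZVP in the gas phase (above the reactant as the data set optimised it on its own) lies 38.1 kcal/mol under the calculated value.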